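The forecaster thought at once of a cycloaddition in which a four-carbon conjugated chain closes onto one double bond of a ring in one event. The drawn structures allow that reading to be followed atom by atom. The whole change is `C/[CH:1]=[CH:8]/[CH:9]=[CH2:6].O=C1C=CC(=O)[CH:5]=[C:3]1Cl>>C[C@@H:1]1[CH:8]=[CH:9][CH2:6][C@@:3]2(Cl)C(=O)C=CC(=O)[C@@H:5]12`. In the naming used below, partner A is `[CH2:6]=[CH:9]/[CH:8]=[CH:1]/C`, which bears C1, C6, C8 and C9, and partner B is `O=C1C=CC(=O)[C:3](Cl)=[CH:5]1`, which bears C3 and C5. C1 carries a methyl group and C6 is a methylene end. C3 carries the chlorine, C5 carries a hydrogen, and each of the two sits next to a carbonyl group of the six-membered ring. C6-C3 forms and C1-C5 forms. C9-C8 rises to a double bond, while C6-C9, C8-C1 and C3-C5 each drop to a single bond.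

The forecaster reasoned that the two carbonyl groups and the chlorine would make the ring a strong acceptor of electrons, so that the electronic part of the barrier should be small. It reasoned that the cost of bringing two free molecules into one would come on top, and that the free-energy barrier should follow from these two contributions. On the geometry, the forecaster argued that the methyl group would push electron density toward C1 (probably a mistake, since a methyl group there normally pushes it toward the far end of the chain, C6), and that C5 should be the open position for attack. The bond between C1 and C5 was therefore expected to be the shorter of the new bonds at the saddle point. The forecaster thought that approach to C3 would be hampered by the chlorine, and that this second bond should stay long. With one bond developed and the other still open, the forecaster concluded that the transition state would be central.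

The optimised saddle point, the exo one, has the reacting atoms in a ring of six. Its geometry can be taken bond by bond, beginning at the chlorine-bearing carbon, where the structure has C6-C3 at 2.17 Å at the transition state. On this distance, the forecast of 2.52 Å for C6-C3 was 0.35 Å too long. At the methyl-bearing end of partner A the same structure shows C1-C5 at 2.29 Å. The forecast of 2.12 Å for C1-C5 was 0.17 Å too short. Set side by side, C6-C3 at the transition state, 2.17 Å, is shorter than C1-C5, 2.29 Å.

How far the bonding has changed at this point is a separate question from the distances, and it needs a definition: the bond orders are of Wiberg's kind, in the IAO basis and the charges are IAO charges, at B3LYP-D3(BJ)/def2-SVP. By that measure C6-C3 stands at 39% of its change in bond order at the transition state, and C1-C5 stands at 35% of its change in bond order. The calculation classes the pair accordingly: C6-C3 and C1-C5 are about equally far along at the transition state, with a synchronicity of 0.96 at the transition state. Within the former chain of partner A the saddle point has a bond order of 1.42 for C9-C8 at the transition state, a bond order of 1.43 for C6-C9 and a bond order of 1.44 for C8-C1. For the new bonds as a pair, the two forming bonds have made 37% of their change in bond order on average. As to where on the path this places the saddle point, the blind forecast that the transition state would be central does not hold: the saddle point is early.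

The frontier orbitals bear on the direction of electron flow between the partners: the gap from the HOMO of partner A to the LUMO of partner B at B3LYP-D3(BJ)/def2-SVP, 2.3 eV, is smaller than the gap from the HOMO of partner B to the LUMO of partner A at B3LYP-D3(BJ)/def2-SVP, 6.9 eV.

The energies remain, and their convention has to be fixed beforehand: barriers are counted from the separated molecules; unless something else is named they are given in free energy (harmonic, 1 atm), in the gas phase, at ωB97M-V/def2-TZVP//B3LYP-D3(BJ)/def2-SVP. The electronic energy at the saddle point can be divided between the deformation of each partner and what the deformed partners give back to each other. On the side of the cost, the electronic distortion energy of partner B at B3LYP-D3(BJ)/def2-SVP in the gas phase, 13.7 kcal/mol, is smaller than that of partner A, 21.9 kcal/mol. Against this stands an electronic interaction energy of -26.8 kcal/mol between the two distorted partners at the transition state at B3LYP-D3(BJ)/def2-SVP in the gas phase. What is left after this division is a barrier in electronic energy above the separated molecules at B3LYP-D3(BJ)/def2-SVP in the gas phase that comes to 8.9 kcal/mol. A continuum for the surroundings was also tried, and going from the gas phase to the SMD (solvation model based on density) continuum model of toluene at B3LYP-D3(BJ)/def2-SVP, in electronic energy, moves the barrier, counted from the separated molecules, by 0.9 kcal/mol, which counts as about the same. The choice of functional deserves a look of its own, and with the thermal terms included, on the geometries optimised at B3LYP-D3(BJ)/def2-SVP, the saddle point's and those of the minima on both sides, the barrier in free energy (harmonic, 1 atm) above the separated molecules in the gas phase comes to 24.8 kcal/mol at B3LYP-D3(BJ)/def2-SVP, 22.6 kcal/mol at PBE0-D3(BJ)/def2-SVP, 31.1 kcal/mol at ωB97X-D/6-311+G(d,p), 34.1 kcal/mol at ωB97X-D/def2-TZVP and 31.8 kcal/mol at ωB97M-V/def2-TZVP. For the product side the result is a reaction energy of -25.2 kcal/mol in free energy (harmonic, 1 atm) between the separate, relaxed molecules of the two sides at ωB97M-V/def2-TZVP//B3LYP-D3(BJ)/def2-SVP in the gas phase. The value against which the estimate is judged is a barrier in free energy (harmonic, 1 atm) above the separated molecules at ωB97M-V/def2-TZVP//B3LYP-D3(BJ)/def2-SVP in the gas phase that comes to 31.8 kcal/mol. Concerning the height of the barrier, the blind forecast of 24.0 kcal/mol for the barrier in free energy (harmonic, 1 atm) above the separated molecules at ωB97M-V/def2-TZVP//B3LYP-D3(BJ)/def2-SVP in the gas phase was 7.8 kcal/mol too low.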